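Both reactions keep the same frame and make the same bond changes, drawn here for the cyclopropyl member: `C[S@@+:2]([CH-:5]C1CC1)[CH:3]1CCC[CH2:1]1>>C[S:2][CH2:5]C1CC1.C1C[CH:3]=[CH:1]C1`. S2 carries a methyl group, a cyclopentyl ring attached through C3, and the negatively charged carbon C5. H1 sits on C1, the ring carbon next to C3. Reading across the arrow, H1-C5 forms, H1-C1 breaks, C3-S2 breaks and C1-C3 rises to a double bond. Out come cyclopentene and a neutral sulfide that keeps the methyl group on sulfur.

The one change is the group on C5: a cyclopropyl ring in one member, a cyano group in the other, as in `C[S@+:2]([CH-:5]C#N)[CH:3]1CCC[CH2:1]1`. C5 is an atom that gains a bond, the one to H1, and the group stands directly on it. The rest of the molecule, sulfur and cyclopentyl ring included, is identical in the two. What does that swap do to the barrier? And at the transition state, how far has each bond come, and what charge sits on S2 and on C3?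

The level is ωB97M-V/def2-TZVP//B3LYP-D3(BJ)/def2-SVP in the gas phase, the energies are given in electronic energy and a barrier is counted from the reactant at its lowest located minimum, unless something else is named. In the calculation, going from the cyano member to the cyclopropyl member lowers the barrier in electronic energy above the reactant at its lowest located minimum at ωB97M-V/def2-TZVP//B3LYP-D3(BJ)/def2-SVP in the gas phase by 7.3 kcal/mol, from 26.0 kcal/mol to 18.7 kcal/mol.

To compare the two transition states, the bond orders are of Wiberg's kind, in the IAO basis and the charges are IAO charges, at B3LYP-D3(BJ)/def2-SVP. The group stands on C5. The bond to ask about there is H1-C5, the one the moving hydrogen makes to that carbon. The two members are about the same in the share of its change in bond order that H1-C5 has made, the charge on C1 and the charge on C5, all at the transition state. Then comes the bond the hydrogen leaves, on the ring side: the share of its change in bond order that H1-C1 has made at the transition state of the cyclopropyl member, 29%, is smaller than that at the transition state of the cyano member, 35%. Inside each member, H1-C1 and H1-C5 are about equally far along at the transition state of the cyclopropyl member, and at the transition state of the cyano member, H1-C1 and H1-C5 are about equally far along.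

The remaining bond to look at is the one from sulfur to the ring: the share of its change in bond order that C3-S2 has made at the transition state of the cyano member, 56%, is larger than that at the transition state of the cyclopropyl member, 46%. Set against the new bond at C5, at the transition state of the cyclopropyl member, C3-S2 is further along than H1-C5, and C3-S2 is further along than H1-C5 at the transition state of the cyano member. On the ring carbon of that same bond, the charge on C3 at the transition state of the cyano member, -0.12 e, is more positive than that at the transition state of the cyclopropyl member, -0.18 e.

Where does the step end for each group? The reaction energy in electronic energy between the separate, relaxed molecules of the two sides at ωB97M-V/def2-TZVP//B3LYP-D3(BJ)/def2-SVP in the gas phase for the cyano member, -12.0 kcal/mol, is higher than that for the cyclopropyl member, -28.6 kcal/mol.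

At the sulfur end of the breaking bond, the charge on S2 at the transition state of the cyclopropyl member, 0.42 e, is more positive than that at the transition state of the cyano member, 0.37 e. Does the charge on S2 go along with the barrier in this pair?

In this pair the lower barrier in electronic energy above the reactant at its lowest located minimum at ωB97M-V/def2-TZVP//B3LYP-D3(BJ)/def2-SVP in the gas phase goes with the more positive charge on S2 at the transition state.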